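`CC[C:5]1=[CH:6][CH:1]=[CH:7]C1.N#C[C:9]#[C:8]C#N`

Two bonds have to be made, C5-C9 and C7-C8, and none has to be broken outright, in this reaction: `CC[C:5]1=[CH:6][CH:1]=[CH:7]C1.N#C[C:9]#[C:8]C#N>>CC[C@@:5]12C[C@@H:7]([CH:1]=[CH:6]1)[C:8](C#N)=[C:9]2C#N`. As drawn, from left to right, this step is a Diels-Alder reaction with an alkyne as the dienophile. The diene is a cyclopentadiene: a five-membered carbon ring with the double bonds C5-C6 and C1-C7, joined through C6-C1, and an unlabelled methylene carbon closing the ring between C5 and C7. An ethyl group stands on C5, which carries no hydrogen. C7 carries one hydrogen, and so do C6 and C1. The two ends of the diene therefore differ: C5 is the substituted end and C7 the plain one. The alkyne has the triple bond C9-C8, with a cyano group on each of its two carbons. Its two ends are alike as drawn, so joining it to the diene can give just one connectivity. C5-C9 forms at the ethyl-bearing end of the diene, and C7-C8 forms at the other end. C5-C6 drops to a single bond, C1-C7 drops to a single bond, and C6-C1 rises to a double bond. C9-C8 goes from triple to double. At the saddle point the reacting atoms C5, C6, C1, C7, C8 and C9 form a ring of six atoms. The product is bicyclic: it has a new six-membered ring, and the methylene carbon now forms a one-atom bridge between C5 and C7. C5 is a bridgehead bearing the ethyl group, C7 a bridgehead bearing its hydrogen, and C8 and C9 each hold a cyano group on the new double bond. On geometries from B3LYP-D3(BJ)/def2-SVP throughout: electronic energies in the gas phase, with barriers from the separated molecules. +1.9 kcal/mol: by so much this step's barrier moves from B3LYP-D3(BJ)/def2-SVP, 4.3 kcal/mol, to B3LYP-D3(BJ)/def2-TZVP, 6.2 kcal/mol. That move has a median of +2.5 kcal/mol in its class (78 steps computed alike) and runs from +1.6 kcal/mol to +3.1 kcal/mol in eight of ten: this step lies inside that span. For a next step of this class computed alike: add the class's median to the barrier at B3LYP-D3(BJ)/def2-SVP and allow for 0.9 kcal/mol: so near the sum came to the barrier at B3LYP-D3(BJ)/def2-TZVP in eight of ten or more of these steps. For this step the sum is 6.8 kcal/mol and the barrier at B3LYP-D3(BJ)/def2-TZVP 6.2 kcal/mol: 0.6 kcal/mol apart, within the allowance.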